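Student: How close can somebody come to the boat transition state of this rearrangement from the drawn structures alone?

The forecaster could see the reactant `C[Si](C)(C)/[CH:7]=[CH:2]/[O:5][CH2:6]/[CH:9]=[CH:3]/C` and the product `C[Si](C)(C)[C@H:7]([C@H:3](C)[CH:9]=[CH2:6])[CH:2]=[O:5]`, the list of bonds that change, the boat shape that was asked about, and the level and medium. It could see no energy, no length and no bond order of the calculation. From the drawing anyone can follow the event. The six atoms C7, C2, O5, C6, C9 and C3 make up the reacting ring. C7-C3 forms and O5-C6 breaks. C2-O5 rises to a double bond, and so does C6-C9, whereas C7-C2 drops to a single bond, and C9-C3 does likewise. The trimethylsilyl group stands on C7 and a methyl group on C3.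

The forecaster reasoned that a shift of this kind should carry a large intrinsic barrier already in a chair. It expected the boat to cost extra, since the forecaster pictured an eclipsed arrangement with poorer orbital alignment. The forecaster thought that the silyl group on C7 would keep C3 at a distance, so that the forming bond should come out rather long. It expected the carbon-oxygen bond to be clearly stretched at the saddle point but not yet gone. The forecaster judged that the transition state should be central.

Now to the calculation, beginning with geometry. The optimised saddle point has C7-C3 at 2.45 Å at the transition state, against C7-C3 at 1.55 Å at the product end of the path. On this length, the blind forecast of 2.30 Å for C7-C3 at the transition state was 0.15 Å too short, which counts as a hit. The breaking partner stands with O5-C6 at 2.07 Å, coming from O5-C6 at 1.42 Å at the reactant end of the path. The blind forecast of 1.95 Å for O5-C6 at the transition state was 0.12 Å too short, which counts as a hit. The structure is a true saddle point with a single imaginary frequency of 368i cm-1.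

How far have the two bonds come? A convention is needed here: bond orders are Wiberg bond orders in the IAO basis and charges are IAO charges, at B3LYP-D3(BJ)/def2-SVP. The calculation finds a C7-C3 bond order of 0.30 at the transition state and an O5-C6 bond order of 0.31. Counted as progress, C7-C3 has covered 31% of the way to its product bond order, and O5-C6 has covered 67% of the way to its product bond order. For the pair, the two forming and breaking bonds have made 49% of their change in bond order on average. As to where the saddle point lies, the blind forecast that the transition state would be central holds: the saddle point is central.

What remains is the height. For the energies, unless something else is named, an energy here is a free energy (harmonic, 1 M) at ωB97M-V/def2-TZVP on geometries from B3LYP-D3(BJ)/def2-SVP in the gas phase, and a barrier is counted from the reactant at its lowest located minimum. The product side is reached with a reaction energy in free energy (harmonic, 1 M) between the separate, relaxed molecules of the two sides at ωB97M-V/def2-TZVP//B3LYP-D3(BJ)/def2-SVP in the gas phase that comes to -13.6 kcal/mol. The climb to the boat saddle point comes out as a barrier of 38.9 kcal/mol in free energy (harmonic, 1 M) above the reactant at its lowest located minimum at ωB97M-V/def2-TZVP//B3LYP-D3(BJ)/def2-SVP in the gas phase. Regarding the height, the blind forecast of 34.0 kcal/mol for the barrier in free energy (harmonic, 1 M) above the reactant at its lowest located minimum at ωB97M-V/def2-TZVP//B3LYP-D3(BJ)/def2-SVP in the gas phase was 4.9 kcal/mol too low.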